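The question is how high the barrier of the step `[H]/[N:8]=[CH:5]/N.C[C:1]1([NH2:2])C[CH2:6]1>>[H]/[N:2]=[C:1](\C)C[CH2:6][CH:5](N)[NH2:8]` lies and what its transition state looks like. The forecaster had the structures, the bonds that change, the level and the medium in front of it, and it had no number of the calculation. Partner A is `C[C:1]1([NH2:2])C[CH2:6]1`, which bears C1, N2, H2 and C6, and partner B is `[H]/[N:8]=[CH:5]/N`, which bears C5 and N8.

The drawings give the following. In partner A, C1 carries a methyl group and the amino nitrogen N2, and it belongs to a three-membered ring that also holds the methylene carbon C6. In partner B, C5 carries an amino group and is doubly bonded to N8, which bears one hydrogen. C5-C6 forms and N8-H2 forms, while C6-C1 breaks and N2-H2 breaks. C1-N2 rises to a double bond and C5-N8 drops to a single bond. H2, N2, C1, C6, C5 and N8 make up the ring of six atoms at the transition state.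

The forecaster reasoned that this would be a concerted opening of the three-membered ring, with all six atoms in one cyclic array. It judged that C5 would attack a saturated carbon poorly and that C6 would be a weak electrophile, probably mistaking the polarity, as the amidine carbon C5 would normally be the electrophile and C6 the nucleophile, and from its premise it reasoned that forming the new carbon-carbon bond should be the demanding part. The forecaster thought that a ring opening in the gas phase should be costly with no strong acid or base to assist it. It expected the opening of the ring to keep the barrier from climbing further. The forecaster argued that C6-C1 should be well stretched but unbroken at the transition state, since the new bond to C5 would have to be partly made before the ring let go. It pictured H2 between the two nitrogens, with N2-H2 elongated. The forecaster concluded that the transition state should lie near the middle of the path, since bond formation and bond cleavage would be balanced in a synchronous process.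

The energies come first, and the level is M06-2X/def2-TZVP//B3LYP-D3(BJ)/def2-SVP in the gas phase and the energies are given in electronic energy, unless something else is named; a barrier is counted from the complex of the two partners. Over the whole step, the calculation places a reaction energy in electronic energy between the minima at the two ends of the path at M06-2X/def2-TZVP//B3LYP-D3(BJ)/def2-SVP in the gas phase that comes to -11.5 kcal/mol. The next question is what each partner pays to reach the saddle point. The 64.8 kcal/mol of electronic energy to distort partner A, the 6.0 kcal/mol of electronic energy to distort partner B and the electronic interaction energy of -30.5 kcal/mol between them add up to the barrier of 40.3 kcal/mol in electronic energy above the separated molecules at B3LYP-D3(BJ)/def2-SVP in the gas phase. For the step itself, the calculation arrives at a barrier in electronic energy above the complex of the two partners at M06-2X/def2-TZVP//B3LYP-D3(BJ)/def2-SVP in the gas phase that comes to 60.1 kcal/mol. The blind forecast of 33.0 kcal/mol for the barrier in electronic energy above the complex of the two partners at M06-2X/def2-TZVP//B3LYP-D3(BJ)/def2-SVP in the gas phase was 27.1 kcal/mol too low.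

The geometry of the saddle point comes next, starting with the bond in the ring. For this bond, the optimised structures have C6-C1 at 1.52 Å at the reactant end of the path and C6-C1 at 2.39 Å at the transition state. The forecast of 2.05 Å for C6-C1 was 0.34 Å too short. At the nitrogen that hands over its hydrogen, the calculation has N2-H2 at 1.03 Å at the reactant end of the path and N2-H2 at 1.15 Å at the transition state. The forecast of 1.25 Å for N2-H2 was 0.10 Å too long, which counts as a hit. The new carbon-carbon contact shows C5-C6 at 2.38 Å and C5-C6 at 1.56 Å at the product end of the path. At the receiving nitrogen, the computed structures have N8-H2 at 1.51 Å at the transition state and N8-H2 at 1.03 Å at the product end of the path.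

Electrons are the next matter, and the charges are IAO charges and the bond orders are of Wiberg's kind, in the IAO basis, at B3LYP-D3(BJ)/def2-SVP. Between the frontier orbitals of the partners, the gap from the HOMO of partner A to the LUMO of partner B at B3LYP-D3(BJ)/def2-SVP, 7.1 eV, is smaller than the gap from the HOMO of partner B to the LUMO of partner A at B3LYP-D3(BJ)/def2-SVP, 7.8 eV. Across the pair, partner A has given up 0.04 e of charge at the transition state, and partner B has taken up 0.04 e of charge at the transition state. At the two ends of the broken ring bond, the calculation has a charge of -0.30 e on C6 at the reactant end of the path and a charge of -0.56 e on C6 at the transition state. Beside these stand a charge of 0.14 e on C1 at the reactant end of the path and a charge of 0.26 e on C1 at the transition state.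

Bond orders then say how far each change has come. In the ring and at the departing hydrogen, the bond order of C6-C1 at the transition state, 0.17, is smaller than that of N2-H2, 0.61. For the two new bonds, the bond order of C5-C6 at the transition state, 0.30, and that of N8-H2, 0.29, are about the same. The two bonds between carbon and nitrogen show a bond order of 1.61 for C1-N2 at the transition state and a bond order of 1.48 for C5-N8. C6-C1 has covered 83% of the way to its product bond order, and C5-C6, N8-H2 and N2-H2 are about equally far along at the transition state. Along the reaction coordinate, along the path C6-C1 changes before N2-H2, and along the path N2-H2 and N8-H2 change together. Along the path the bonds change in one stage. The calculation also assigns a synchronicity of 0.70 at the transition state. The step is less synchronous than the forecaster expected, with the cleavage of C6-C1 running ahead of bond formation. On average the four forming and breaking bonds stand at 43% of their change in bond order at the transition state. The blind forecast that the transition state would be central holds: the saddle point is central.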